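Take the reacting atoms one at a time in this reaction: `FC(F)(F)[C:9](=[N+:7]=[N-:4])/[CH:6]=[N:3]/c1ccoc1>>FC(F)(F)[c:9]1[n:7][n:4][n:3](-c2ccoc2)[cH:6]1`. C9 is the diazo carbon, and it carries the trifluoromethyl group as well as the chain of N7 and N4. N7 has a formal positive charge, and N4, at the end of the chain, has a formal negative charge. Next to C9 stands C6, a CH joined by a double bond to N3, and N3 bears the furan ring. What has to happen? N3-N4 forms. Walk round from N3 through N4, N7, C9 and C6 and you come back to N3, so a ring closes. The new ring has five atoms. C6-C9 gains double-bond character, and N3-C6 and N7-C9 each drop to a single bond. The step drawn here, read from left to right, is a ring closure of an alpha-diazoimine to a 1,2,3-triazole.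

What is open for you now? How high is the saddle point on the way to that ring? Does the answer change with the kind of energy you quote? And where does the step end?

Before any number, unless the sentence names something else, read every energy as electronic energy at ωB97M-V/def2-TZVP on geometries from B3LYP-D3(BJ)/def2-SVP in the gas phase and every barrier as measured from the minimum at the reactant end of the path. So how high is it? The calculation gives an 8.9 kcal/mol barrier at ωB97M-V/def2-TZVP//B3LYP-D3(BJ)/def2-SVP in the gas phase, in electronic energy, above the minimum at the reactant end of the path.

Now walk through the other kinds of energy. Include zero-point energy and you have an 8.7 kcal/mol barrier at ωB97M-V/def2-TZVP//B3LYP-D3(BJ)/def2-SVP in the gas phase, in electronic energy with zero-point energy, above the minimum at the reactant end of the path. Take enthalpy next, and you arrive at an 8.1 kcal/mol barrier at ωB97M-V/def2-TZVP//B3LYP-D3(BJ)/def2-SVP in the gas phase, in enthalpy, above the minimum at the reactant end of the path. What does the smaller level say about that step? Going from electronic energy to enthalpy at B3LYP-D3(BJ)/def2-SVP in the gas phase moves the barrier, counted from the minimum at the reactant end of the path, by 0.8 kcal/mol: the two values count as about the same.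

And free energy? With every vibration treated as harmonic, you get a 9.3 kcal/mol barrier at ωB97M-V/def2-TZVP//B3LYP-D3(BJ)/def2-SVP in the gas phase, in free energy (harmonic, 1 atm), above the minimum at the reactant end of the path.

What about the soft vibrations? The treatment of low modes after Grimme places each vibration's entropy between that of a harmonic oscillator and that of a free rotor, the softer the vibration, the closer to the rotor, while zero-point energy and enthalpy stay harmonic. With that treatment, you have a 9.2 kcal/mol barrier at ωB97M-V/def2-TZVP//B3LYP-D3(BJ)/def2-SVP in the gas phase, in free energy (low modes after Grimme, 1 atm), above the minimum at the reactant end of the path.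

Last comes the standard state. On the harmonic side, you find a 9.3 kcal/mol barrier at ωB97M-V/def2-TZVP//B3LYP-D3(BJ)/def2-SVP in the gas phase, in free energy (harmonic, 1 M), above the minimum at the reactant end of the path. With the Grimme treatment, you find a 9.2 kcal/mol barrier at ωB97M-V/def2-TZVP//B3LYP-D3(BJ)/def2-SVP in the gas phase, in free energy (low modes after Grimme, 1 M), above the minimum at the reactant end of the path.

Where does the step lead? It ends at the triazole `FC(F)(F)c1cn(-c2ccoc2)nn1`.

The step has a -23.0 kcal/mol reaction energy at ωB97M-V/def2-TZVP//B3LYP-D3(BJ)/def2-SVP in the gas phase, in electronic energy, between the minima at the two ends of the path.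

The geometry level gives a -18.1 kcal/mol reaction energy at B3LYP-D3(BJ)/def2-SVP in the gas phase, in electronic energy, between the minima at the two ends of the path.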